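`O[O:8][C:3](CC[C:1](O)=[O:5])=[CH2:7]`

What has to happen to the bonds? Two are made and two are given up. C1-O8 forms and O5-H7 forms; C7-H7 breaks and C3-O8 breaks. The starting molecule is `O[O:8][C:3](CC[C:1](O)=[O:5])=[CH2:7]`, a chain with a carboxylic acid group at C1 and, two methylene groups along, a carbon C3 that bears both the hydroperoxy group through O8 and a terminal methylene C7. In `O[O:8][C:1](O)(CC[C:3]#[CH:7])[OH:5]` the hydroperoxy group stands on C1, the former carbonyl oxygen O5 carries the former H7, and the chain ends in an alkyne. Along the way C1-O5 drops to a single bond, and C3-C7, drawn double at the start, is drawn triple at the end.

Is that one event or several? The calculation treats it as one step through one saddle point, at which the reacting atoms form a ring of six atoms. That saddle point and the minima on both sides of it were optimised at B3LYP-D3(BJ)/def2-SVP; every other level enters as a single point on those structures.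

A sceptic now has to ask what a barrier for such a step means at all. From where is it counted, in which kind of energy, and how? The convention comes before any value: barriers are counted from the minimum at the reactant end of the path; unless something else is named they are given in electronic energy, in the gas phase, at B3LYP-D3(BJ)/def2-SVP.

The next thing to know is how strongly the value depends on the level named with it. What does a change of level do to this one saddle point? According to the single points, going from B3LYP-D3(BJ)/def2-SVP to M06-2X/def2-TZVP//B3LYP-D3(BJ)/def2-SVP, in electronic energy in the gas phase, raises the barrier, counted from the minimum at the reactant end of the path, by 3.7 kcal/mol. For the remaining level, going from B3LYP-D3(BJ)/def2-SVP to ωB97M-V/def2-TZVP//B3LYP-D3(BJ)/def2-SVP, in electronic energy in the gas phase, moves the barrier, counted from the minimum at the reactant end of the path, by 0.6 kcal/mol, which counts as about the same.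

How high, then, is the barrier itself at each of the three? Here the computed answer is that, with the saddle point and the minima on both sides kept as optimised at B3LYP-D3(BJ)/def2-SVP, the barrier in electronic energy above the minimum at the reactant end of the path in the gas phase comes to 94.2 kcal/mol at B3LYP-D3(BJ)/def2-SVP, 97.9 kcal/mol at M06-2X/def2-TZVP and 94.8 kcal/mol at ωB97M-V/def2-TZVP.

What remains open is where the product lies against the reactant. Does the value again depend on the level quoted with it? At the geometry's own level the step has a 38.4 kcal/mol reaction energy in electronic energy between the minima at the two ends of the path at B3LYP-D3(BJ)/def2-SVP in the gas phase. The first set of single points yields a 30.4 kcal/mol reaction energy in electronic energy between the minima at the two ends of the path at M06-2X/def2-TZVP//B3LYP-D3(BJ)/def2-SVP in the gas phase. The second set yields a 32.9 kcal/mol reaction energy in electronic energy between the minima at the two ends of the path at ωB97M-V/def2-TZVP//B3LYP-D3(BJ)/def2-SVP in the gas phase.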